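Notes to self on the cyano shift. The forecaster could see the two drawn structures, the list of bonds that change, the level and the medium. No computed number was available to it, neither an energy nor a geometry of the saddle point.

The structures, for my own reference. The reactant is `C[C:2]([N:5](O)[C:8]#N)=[CH2:1]` and the product is `C/[C:2](=[N:5]\O)[CH2:1][C:8]#N`. In the reactant N5 carries a hydroxyl group and the cyano carbon C8, and it is bonded to C2. C2 also bears a methyl group and a double bond to the methylene carbon C1. Between the two pictures N5-C8 breaks and C1-C8 forms. C1-C2 drops to a single bond, and C2-N5 rises to a double bond. The product side is one molecule. The reacting atoms C1, C2, N5 and C8 form a ring of four atoms at the transition state.

Now the forecast. The forecaster pictured the cyano carbon bridging C1 and N5 in that four-membered array. It reasoned that a cyano group should migrate with some ease, since its carbon could keep bonding to both ends. The forecaster thought that the methyl and hydroxyl groups would take something off the barrier. It expected a four-centre shift to stay costly all the same, and its barrier guess followed from weighing these two things. The forecaster judged bond breaking and bond making to be alike in extent, so it expected a central transition state. On the lengths, it expected N5-C8 to be stretched from a normal single bond. It expected C1-C8 to be the longer of the two, because the forecaster thought the new carbon-carbon bond would be longer in the product than N5-C8 is in the reactant.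

Next, what the calculation gives for the geometry. The saddle point shows lengths of 1.48 Å for N5-C8 and 1.93 Å for C1-C8 at the transition state. One convention to note for the bonding analysis: by bond order is meant the Wiberg bond order in the IAO basis, by charge the IAO charge, at B3LYP-D3(BJ)/def2-SVP on the data set's geometries. At the saddle point the calculation gives an N5-C8 bond order of 0.87 at the transition state and a C1-C8 bond order of 0.48. The two bonds of the backbone come out with a C1-C2 bond order of 1.23 and a C2-N5 bond order of 1.45. On how far each has come: N5-C8 has made 19% of its change in bond order, and C1-C8 has made 46% of its change in bond order. Comparing the two: C1-C8 is further along than N5-C8 at the transition state. Bond breaking and bond making are thus less alike in extent than the forecaster guessed. Averaged, the two forming and breaking bonds have made 32% of their change in bond order on average at the transition state. For the charges the calculation gives a charge of 0.12 e on C8, a charge of -0.39 e on C1 and a charge of 0.07 e on N5.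

Then the energies, with the convention up front: what follows is electronic energy at B3LYP-D3/TZVP in the gas phase wherever nothing else is named, with each barrier counted from the reactant as the data set optimised it on its own. Bond orders and charges are ours, at B3LYP-D3(BJ)/def2-SVP on the geometries of the RGD1 data set; the energies are that set's own, at B3LYP-D3/TZVP; the set assigned the saddle point to this reaction with a trained classifier, and it reports no path followed from it at a DFT level. The data set lists this step in the opposite direction: the side told here as the reactant is the one that it lists as the product, and the barrier told here is counted from the data set's own energies of the saddle point and of that side. For the climb the calculation gives a barrier in electronic energy at B3LYP-D3/TZVP in the gas phase (above the reactant as the data set optimised it on its own) that comes to 47.8 kcal/mol. Between the two sides it gives a reaction energy in electronic energy at B3LYP-D3/TZVP in the gas phase (between the molecules of the two sides, each as the data set optimised it on its own) that comes to -23.9 kcal/mol. For the way back it gives a reverse barrier of 71.8 kcal/mol in electronic energy at B3LYP-D3/TZVP in the gas phase (above the product as the data set optimised it on its own).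

Verdicts, item by item. On the barrier: the blind forecast of 33.0 kcal/mol for the barrier in electronic energy at B3LYP-D3/TZVP in the gas phase (above the reactant as the data set optimised it on its own) came out 14.8 kcal/mol too low. On the position of the transition state: the blind forecast that the transition state would be central does not hold: the saddle point is early. On the breaking bond: the blind forecast of 1.95 Å for N5-C8 at the transition state came out 0.47 Å too long. On the forming bond: the forecast of 2.15 Å for C1-C8 came out 0.22 Å too long.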